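Read from the drawn structures, the nitrile oxide `C=C[C:9]#[N+:6][O-:4]` carries a vinyl group on its carbon terminus C9, which is triply bonded to N6, and N6 bears the oxide oxygen O4. The alkene `[CH2:3]=[C:8](C)F` has a methyl group and a fluorine on C8, while C3 is an unsubstituted methylene end. In the product `C=C[C:9]1=[N:6][O:4][CH2:3][C@:8]1(C)F` the C9-C8 bond forms and the O4-C3 bond forms, so a five-membered ring closes and the methyl group and the fluorine sit on a quaternary ring carbon next to C9. The reacting atoms form a ring of five atoms at the saddle point.

The forecaster reasoned that the height of the climb would come from bending the linear dipole and pyramidalizing the alkene carbons, partly offset by attractive orbital interaction. It reasoned that the vinyl group on C9 would delocalize the dipole and should make the climb somewhat steeper. The forecaster expected a further cost from building the quaternary fluorinated centre at C8. For the reaction energy, the forecaster argued that trading two pi bonds for two sigma bonds in a five-membered ring should release much energy. It thought that conjugation of the new carbon-nitrogen double bond with the retained vinyl group would add a little to this.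

A convention is needed at this point: energies are given in electronic energy at ωB97M-V/def2-TZVP//B3LYP-D3(BJ)/def2-SVP in the gas phase, unless something else is named, and a barrier is counted from the separated molecules. For this saddle point the calculation finds a barrier of 20.2 kcal/mol in electronic energy above the separated molecules at ωB97M-V/def2-TZVP//B3LYP-D3(BJ)/def2-SVP in the gas phase. On the height of the climb, the blind forecast of 13.5 kcal/mol for the barrier in electronic energy above the separated molecules at ωB97M-V/def2-TZVP//B3LYP-D3(BJ)/def2-SVP in the gas phase was 6.7 kcal/mol too low. The product side lies at a -46.3 kcal/mol reaction energy in electronic energy between the separate, relaxed molecules of the two sides at ωB97M-V/def2-TZVP//B3LYP-D3(BJ)/def2-SVP in the gas phase. The blind forecast of -42.0 kcal/mol for the reaction energy in electronic energy between the separate, relaxed molecules of the two sides at ωB97M-V/def2-TZVP//B3LYP-D3(BJ)/def2-SVP in the gas phase was 4.3 kcal/mol too high.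

The same saddle point can be quoted in other kinds of energy. Zero-point energy is the vibrational energy that a molecule keeps even in its lowest vibrational state. With this term included one obtains a barrier of 21.0 kcal/mol in electronic energy with zero-point energy above the separated molecules at ωB97M-V/def2-TZVP//B3LYP-D3(BJ)/def2-SVP in the gas phase. The thermal terms lead to a barrier of 20.4 kcal/mol in enthalpy above the separated molecules at ωB97M-V/def2-TZVP//B3LYP-D3(BJ)/def2-SVP in the gas phase. The next kind in the series is a barrier of 33.3 kcal/mol in free energy (harmonic, 1 atm) above the separated molecules at ωB97M-V/def2-TZVP//B3LYP-D3(BJ)/def2-SVP in the gas phase. With the low modes treated differently, the computed value is a barrier of 33.8 kcal/mol in free energy (low modes after Grimme, 1 atm) above the separated molecules at ωB97M-V/def2-TZVP//B3LYP-D3(BJ)/def2-SVP in the gas phase. Changing the standard state as well yields a barrier of 31.9 kcal/mol in free energy (low modes after Grimme, 1 M) above the separated molecules at ωB97M-V/def2-TZVP//B3LYP-D3(BJ)/def2-SVP in the gas phase.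

The level of theory is the second variable, and keeping the structures of the saddle point and of the minima on both sides as B3LYP-D3(BJ)/def2-SVP gave them, the barrier in electronic energy above the separated molecules in the gas phase is 15.5 kcal/mol at B3LYP-D3(BJ)/def2-SVP, 21.0 kcal/mol at M06-2X/6-311+G(d,p), 23.4 kcal/mol at M06-2X/def2-TZVP, 20.6 kcal/mol at ωB97X-D/6-311+G(d,p) and 20.2 kcal/mol at ωB97M-V/def2-TZVP. Continuum solvent is the third. For the nonpolar medium, going from the gas phase to the SMD (solvation model based on density) continuum model of toluene at B3LYP-D3(BJ)/def2-SVP, in electronic energy, raises the barrier, counted from the separated molecules, by 1.4 kcal/mol. For the polar one, going from the gas phase to the SMD (solvation model based on density) continuum model of acetonitrile at B3LYP-D3(BJ)/def2-SVP, in electronic energy, raises the barrier, counted from the separated molecules, by 1.4 kcal/mol.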